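`c1csc([C:7]#[N+:5][O-:8])c1.C/[CH:3]=[CH:1]\C(F)(F)F`

Student: Where on the path does the transition state of this reaction lie, and how high does it stand?

Tutor: Start with the ring of five atoms in which the bonds change: C7, N5, O8, C3 and C1. Here is the reaction as drawn: `c1csc([C:7]#[N+:5][O-:8])c1.C/[CH:3]=[CH:1]\C(F)(F)F>>C[C@@H:3]1[O:8][N:5]=[C:7](c2cccs2)[C@@H:1]1C(F)(F)F`. The step drawn here, read from left to right, is a 1,3-dipolar cycloaddition of a nitrile oxide to an alkene.

Read the left side atom by atom. In the nitrile oxide, C7 carries the thiophene ring and stands in a triple bond to N5; N5 bears a formal positive charge and is joined to O8, which bears a formal negative charge. In the alkene, C1 and C3 share a double bond; C1 carries the trifluoromethyl group, C3 carries the methyl group, and the double bond is drawn with these two groups on the same side.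

Now read the right side. C7 is joined to C1 and O8 is joined to C3, so a ring closes, and the formal charges are gone. Two bonds form, C7-C1 and O8-C3. C1-C3 drops to a single bond. C7-N5 is drawn as a double bond on the right, and O8-N5 is drawn single on both sides. The thiophene ring stays on C7, the trifluoromethyl group on C1 and the methyl group on C3.

We need two conventions for the numbers. Unless something else is named, an energy here is an electronic energy at B3LYP-D3(BJ)/def2-SVP in the gas phase and a barrier is counted from the complex of the two partners. Bond orders are Wiberg bond orders in the IAO basis and charges are IAO charges.

Now follow the path from the reactant end, with your eye on C7 and C1 and on O8 and C3. In the calculation, once 24% of the stretch of the path in which the bonds change lies behind, the electronic energy at B3LYP-D3(BJ)/def2-SVP in the gas phase has come to 13.5 kcal/mol above the complex of the two partners; C7-C1 measures 2.39 Å (bond order 0.16), O8-C3 measures 2.30 Å (0.16).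

Where does the transition state lie? 36% of the stretch of the path in which the bonds change lies before the transition state.

How high does it stand? The calculation gives a 14.6 kcal/mol barrier in electronic energy above the complex of the two partners at B3LYP-D3(BJ)/def2-SVP in the gas phase. Beside it stands a 16.8 kcal/mol barrier in electronic energy above the complex of the two partners at ωB97M-V/def2-TZVP//B3LYP-D3(BJ)/def2-SVP in the gas phase.

How far have the two forming bonds come at the transition state? At the transition state the two forming bonds stand, on average, at 28% of their change in bond order; under 40% counts as early and over 60% as late, so it is early; the per cent of the stretch measures something else, the place on the way. Along the path the bonds change in one stage.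

Then look again at C7-C1 and O8-C3. Along the computed path, once 98% of the stretch of the path in which the bonds change lies behind, the electronic energy at B3LYP-D3(BJ)/def2-SVP in the gas phase has come to 23.2 kcal/mol below the complex of the two partners; C7-C1 measures 1.61 Å (bond order 0.92), O8-C3 measures 1.57 Å (0.85).

The point at 98% of that stretch is not the path's end: its energy stands 11.7 kcal/mol above the minimum at the product end of the path. The step as drawn has a reaction energy of -34.9 kcal/mol in electronic energy between the minima at the two ends of the path at B3LYP-D3(BJ)/def2-SVP in the gas phase. On the same geometries the more reliable ωB97M-V/def2-TZVP gives this step a reaction energy of -43.1 kcal/mol.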